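`CC(C)[C:2]1=[C:3](C)[CH2:9][S@@:1](=O)[O:7][CH2:4]1>>CC(C)[C:2]([C:3](C)=[CH2:9])=[CH2:4].O=[S:1]=[O:7]`

`COC(=O)[C:2]1=[C:3](C)[CH2:9][S@@:1](=O)[O:7][CH2:4]1>>COC(=O)[C:2]([C:3](C)=[CH2:9])=[CH2:4].O=[S:1]=[O:7]`

Read from left to right, both reactions drawn here are of one class: each is a retro-hetero-Diels-Alder loss of sulfur dioxide from a sultine to a diene.

The single change between the two structures is the group on C2: the isopropyl member carries an isopropyl group there, the methoxycarbonyl member a methoxycarbonyl group. Each reactant is a six-membered ring of S1, O7, C4, C2, C3 and C9, with a double bond between C2 and C3, a methyl group on C3 and a further oxygen outside the ring on S1. Two bonds break in the same step, C9-S1 and C4-O7, and no new bond joins atoms that were apart. C3-C2 drops to a single bond, whereas C9-C3 and C2-C4 each rise to a double bond, and O7-S1 also rises to a double bond. The changed group is attached to C2, a ring atom that keeps its bond to the group and stands next to C4, one end of a breaking bond. The products are sulfur dioxide, which carries S1 and O7 away, and a diene with methylene ends at C4 and C9, bearing the changed group on C2 and the methyl group on C3.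

The numbers compared are electronic energies at B3LYP-D3(BJ)/def2-SVP; the zero of both barriers is the reactant at its lowest located minimum; one set of geometries, from the gas phase, serves both media; gaps of 1.0 kcal/mol or less are left uncalled. The isopropyl member's barrier stands at 17.3 kcal/mol and the methoxycarbonyl member's at 17.4 kcal/mol in the gas phase; at 0.1 kcal/mol apart the two are too close to call. For the isopropyl member the barrier in a conductor-like polarizable continuum model of acetonitrile is 17.4 kcal/mol, for the methoxycarbonyl member it is 18.6 kcal/mol, a gap of 1.2 kcal/mol with the isopropyl member as the lower. The isopropyl member's barrier moves by +0.1 kcal/mol from the gas phase to the conductor-like model of acetonitrile, the methoxycarbonyl member's by +1.2 kcal/mol; the methoxycarbonyl member's barrier less the isopropyl member's makes a gap of +0.1 kcal/mol before the change and of +1.2 kcal/mol after, a move of 1.1 kcal/mol. Taking the counted pairs of the class together, 306 pairs of 266 reactions, the same change of medium moves a barrier by 0.5 kcal/mol in the median and a pair's gap by 0.5 kcal/mol, sizes without sign; eight of ten gaps move by 1.0 kcal/mol or less; of the 158 pairs with a called gap in the gas phase the order is the same in the conductor-like model of acetonitrile for 134, the other way round for none and too close to call for 24; this pair is one of those counted. When a further pair of the class is taken up, the gap in the gas phase carries over to the conductor-like model of acetonitrile as it is, within 1.0 kcal/mol in eight cases of ten; a single barrier moves no further here than a gap: 0.5 kcal/mol in the median against 0.5 kcal/mol; what is counted is what the change of medium does to a pair's gap, not the error of the continuum model. This pair's own move of the gap, 1.1 kcal/mol, lies beyond the 1.0 kcal/mol that covers eight cases of ten; too close to call in the gas phase, the pair's order is called in the conductor-like model of acetonitrile: the isopropyl member has the lower barrier.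

How often such an estimate holds was counted on some computed cases of the class; for further cases it may hold less often.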